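`CC[S@@:8](=O)[O:9][CH2:2][C:7]#[C:6]C1OCCO1`

A: The ring in which the bonds change has five atoms at the transition state, S8, O9, C2, C7 and C6, and it belongs to this step: `CC[S@@:8](=O)[O:9][CH2:2][C:7]#[C:6]C1OCCO1>>CC[S:8](=O)(=[O:9])[C:6](C1OCCO1)=[C:7]=[CH2:2]`.

B: Walk me round it from the drawn structures. What joins what on the left?

A: O9 links S8 to the methylene carbon C2. C2 is bonded to C7, and C7 is triple-bonded to C6, which carries the acetal ring with its two oxygens. S8 also bears an ethyl group and a further oxygen.

B: And on the right?

A: S8 is now bonded to C6 and holds O9 as a doubly bonded oxygen beside the one it already had. C6, C7 and C2 form a chain of two double bonds, and C6 keeps its acetal ring.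

B: Which bonds change, then?

A: C6-S8 forms and C2-O9 breaks. C7-C2 rises to a double bond, O9-S8 rises to a double bond, and C6-C7 drops to a double bond. As drawn, from left to right, this step is a [2,3] rearrangement of a propargyl sulfinate to an allenyl sulfone.

B: What stays open? How high is the saddle point, where does the product stand against the reactant, and how far do those numbers differ from level to level?

A: The saddle point and the minima on both sides were optimised at B3LYP-D3(BJ)/def2-SVP, in gas phase; every other level is a single point on those structures. Unless something else is named, barriers are counted from the reactant at its lowest located minimum and given in electronic energy, in the gas phase, at B3LYP-D3(BJ)/def2-SVP.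

B: Start at the level of the optimisation. What is the barrier?

A: The calculation arrives at a 27.4 kcal/mol barrier above the reactant at its lowest located minimum, in electronic energy at B3LYP-D3(BJ)/def2-SVP in the gas phase.

B: And the reaction energy?

A: For this step it comes out as a -4.0 kcal/mol reaction energy between the reactant and the product, each at its lowest located minimum, in electronic energy at B3LYP-D3(BJ)/def2-SVP in the gas phase.

B: Next, the level that differs in its basis set alone. What is the barrier there?

A: That single point gives a 25.5 kcal/mol barrier above the reactant at its lowest located minimum, in electronic energy at B3LYP-D3(BJ)/6-31G(d)//B3LYP-D3(BJ)/def2-SVP in the gas phase.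

B: What is the shift against the level of the optimisation?

A: In electronic energy in the gas phase, the change from B3LYP-D3(BJ)/def2-SVP to B3LYP-D3(BJ)/6-31G(d)//B3LYP-D3(BJ)/def2-SVP lowers the barrier, counted from the reactant at its lowest located minimum, by 1.9 kcal/mol.

B: And its reaction energy?

A: The single point carries a -7.5 kcal/mol reaction energy between the reactant and the product, each at its lowest located minimum, in electronic energy at B3LYP-D3(BJ)/6-31G(d)//B3LYP-D3(BJ)/def2-SVP in the gas phase.

B: Now the level with a different functional on the original basis set. What does it give for the barrier and the reaction energy?

A: The step shows a 29.0 kcal/mol barrier above the reactant at its lowest located minimum, in electronic energy at ωB97X-D/def2-SVP//B3LYP-D3(BJ)/def2-SVP in the gas phase. Beside it stands a -4.2 kcal/mol reaction energy between the reactant and the product, each at its lowest located minimum, in electronic energy at ωB97X-D/def2-SVP//B3LYP-D3(BJ)/def2-SVP in the gas phase.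

B: And the shift in the barrier?

A: In electronic energy in the gas phase, the change from B3LYP-D3(BJ)/def2-SVP to ωB97X-D/def2-SVP//B3LYP-D3(BJ)/def2-SVP raises the barrier, counted from the reactant at its lowest located minimum, by 1.6 kcal/mol. Outside that comparison, ωB97M-V/def2-TZVP, which benchmarks usually find more accurate, gives this step a barrier of 22.4 kcal/mol on the same geometries. For steps of this kind ωB97M-V/def2-TZVP puts the reaction energy about 11 kcal/mol lower than ωB97X-D/def2-SVP does, which would make it about -15 kcal/mol for this step.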